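The bonds to account for in `c1coc(-[c:4]2[cH:1]cc[c:8]([O:2][CH2:5][CH:11]=[CH2:10])[cH:3]2)n1>>C1=C[CH:1]=[C:4](c2ncco2)[C@H:3]([CH2:10][CH:11]=[CH2:5])[C:8]1=[O:2]`: C3-C10 forms and O2-C5 breaks. As drawn, from left to right, this step is a Claisen-type [3,3]-sigmatropic rearrangement of an allyl vinyl or allyl aryl ether, sulfide or amine.

Reading the reactant `[CH2:10]=[CH:11][CH2:5][O:2][c:8]1cc[cH:1][c:4](-c2ncco2)[cH:3]1` atom by atom: O2 links C8 of the benzene ring to a three-carbon allyl chain. That chain runs from C5 through C11 to the terminal C10, and C11-C10 is its double bond. C3 is the ring carbon between C8 and C4, and C4 carries the oxazole ring. C1 is the ring neighbour of C4 on the other side.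

In the product `[CH2:5]=[CH:11][CH2:10][C@@H:3]1[C:8](=[O:2])C=C[CH:1]=[C:4]1c1ncco1`, the chain hangs on C3 through its old terminal carbon, and C3 keeps its hydrogen. C8-O2 rises to a double bond, so C8 is now a ketone carbon. C5-C11 rises to a double bond, and C11-C10 drops to a single bond. Inside the six-membered ring, C3-C8 drops to a single bond, C4-C3 drops to a single bond, and C1-C4 rises to a double bond.

The saddle point between these two structures was optimised at B3LYP-D3(BJ)/def2-SVP, as were the minima on both sides. In that optimised saddle point, six of the eight labelled atoms form a ring in the chair shape, and a bond that changes lies outside that ring.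

Open questions for these notes: how high is the barrier at the level of the optimisation, and what is the reaction energy there? What do the other levels give on those geometries, and how far does each barrier sit from the first value?

The level is B3LYP-D3(BJ)/def2-SVP in the gas phase, the energies are given in electronic energy and a barrier is counted from the reactant at its lowest located minimum, unless something else is named. The calculation gives a 32.5 kcal/mol barrier at B3LYP-D3(BJ)/def2-SVP in the gas phase, in electronic energy, above the reactant at its lowest located minimum. For the step as a whole, the balance is a reaction energy of 8.8 kcal/mol at B3LYP-D3(BJ)/def2-SVP in the gas phase, in electronic energy, between the reactant and the product, each at its lowest located minimum.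

Now the single points, which reuse those optimised structures with no new optimisation. I will take the levels by name: one functional, then a second functional on the same basis set, then that second functional on another basis set.

The opening single point is at B3LYP/6-31G(d). It yields a 34.7 kcal/mol barrier at B3LYP/6-31G(d)//B3LYP-D3(BJ)/def2-SVP in the gas phase, in electronic energy, above the reactant at its lowest located minimum. Its companion figure for the whole step is a reaction energy of 10.8 kcal/mol at B3LYP/6-31G(d)//B3LYP-D3(BJ)/def2-SVP in the gas phase, in electronic energy, between the reactant and the product, each at its lowest located minimum. Set against B3LYP-D3(BJ)/def2-SVP, B3LYP/6-31G(d)//B3LYP-D3(BJ)/def2-SVP raises the barrier, counted from the reactant at its lowest located minimum, by 2.2 kcal/mol; both barriers are in electronic energy in the gas phase.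

Next on the list, the second functional with the basis set unchanged yields a 39.5 kcal/mol barrier at M06-2X/6-31G(d)//B3LYP-D3(BJ)/def2-SVP in the gas phase, in electronic energy, above the reactant at its lowest located minimum. Beside it stands a reaction energy of 10.8 kcal/mol at M06-2X/6-31G(d)//B3LYP-D3(BJ)/def2-SVP in the gas phase, in electronic energy, between the reactant and the product, each at its lowest located minimum. Set against B3LYP-D3(BJ)/def2-SVP, M06-2X/6-31G(d)//B3LYP-D3(BJ)/def2-SVP raises the barrier, counted from the reactant at its lowest located minimum, by 7.0 kcal/mol; both barriers are in electronic energy in the gas phase.

The final level swaps the basis set and yields a 39.5 kcal/mol barrier at M06-2X/def2-TZVP//B3LYP-D3(BJ)/def2-SVP in the gas phase, in electronic energy, above the reactant at its lowest located minimum. Its entry for the whole step is a reaction energy of 11.2 kcal/mol at M06-2X/def2-TZVP//B3LYP-D3(BJ)/def2-SVP in the gas phase, in electronic energy, between the reactant and the product, each at its lowest located minimum. Set against B3LYP-D3(BJ)/def2-SVP, M06-2X/def2-TZVP//B3LYP-D3(BJ)/def2-SVP raises the barrier, counted from the reactant at its lowest located minimum, by 7.0 kcal/mol; both barriers are in electronic energy in the gas phase.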